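I look at the drawing the way the forecaster did: `OCC#CC#CCCCCC[CH:7]=[CH2:4].c1c([C:6]#[N+:2][O-:1])ccc(F)c1>>C(C[C@H:7]1[CH2:4][C:6](c2ccc(F)cc2)=[N:2][O:1]1)CCCC#CC#CCO`. The forecaster thought that the diyne and the hydroxyl group lay far down the chain and should not affect the reacting centres. The forecaster was given the drawings, the changing bonds, the method and the questions, but no number. The drawing shows a cycloaddition of a nitrile oxide to a terminal alkene.

I read the atoms for myself. C7 and C4 are the two alkene carbons, and C4 is the terminal one. C7 carries the long chain. C6 carries the para-fluorophenyl group and is bonded to N2, and N2 is bonded to O1. Two bonds form: C4-C6 and C7-O1. C4-C7 turns into a single bond, and the C6-N2 triple bond turns into a double bond. So a ring closes through C7, C4, C6, N2 and O1.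

Two questions remain: how tight each new contact is at the transition state, and how high the barrier stands. I take the contacts now. The forecaster assumed an early transition state, though not an extremely early one. It expected the carbon-carbon contact to be the tighter of the two. It reasoned that C6 had to bend and rehybridise, and that the terminal carbon C4 was unhindered. It reasoned that the oxygen contact should stay longer because oxygen's orbitals were tighter.

Then the barrier. The forecaster judged additions of this kind fairly easy once the bending cost was paid. It thought the para-fluorophenyl group should change the dipole only slightly. It reasoned that the attraction between the partners before reaction should add to the barrier, and that the alkyl group at C7 should help slightly.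

Now the calculation. Both energies and geometries stem from OrbMol v2, which is a neural network potential. The potential imitates ωB97M-V with def2-TZVPD. Energies and geometries both carry a correction from a small network trained on related steps at the potential's target DFT level. The energies come next, and first the setting: gas-phase electronic energy, with barriers measured from the partners' complex.

I commit to the height of the step: the computation shows a barrier of 15.8 kcal/mol. The blind guess of 14.0 kcal/mol for the barrier lay 1.8 kcal/mol too low. Between the two sides of the step stands a -48.8 kcal/mol reaction energy between the path's two minima. Only one starting arrangement and conformer of the partners was followed.

On to the bonds. One note: GFN2-xTB supplied the Wiberg bond orders and the charges. The alkene and the nitrile oxide show a C4-C7 bond order of 1.69 at the transition state, a C6-N2 bond order of 2.08 and an N2-O1 bond order of 1.36. What of the charge? The substrate has given up electron density at the transition state, and the fluorophenyl nitrile oxide has taken up electron density at the transition state.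

The carbon-carbon bond comes next. It shows a C4-C6 bond order of 0.26 at the saddle and a C4-C6 distance of 2.16 Å at the transition state. The forecast of 2.25 Å for C4-C6 turned out 0.09 Å too long. Its closed form has C4-C6 measuring 1.50 Å at the end of the path.

The carbon-oxygen bond remains. The closed ring has a C7-O1 separation of 1.45 Å at the product end. Against that stand a C7-O1 bond order of 0.18 in the transition state and a C7-O1 distance of 2.30 Å in the transition state. The guess of 2.42 Å for C7-O1 proved 0.12 Å too long.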